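Look at the bonds to be made and broken in `CCC/[C:4](C)=[S+:6]/[O-:1].FC(F)[C:3]#[CH:7]>>CCC[C@:4]1(C)[S:6][O:1][CH:7]=[C:3]1C(F)F`: the bonds to make are C4-C3 and O1-C7, and the bonds to give way are C4-S6 and C3-C7. As drawn, from left to right, this step is a 1,3-dipolar cycloaddition of a sulfine (a thiocarbonyl oxide) to an alkyne.

What do you have on the left? In the sulfine, C4 carries a propyl chain and a methyl group and is joined to S6 by a double bond. S6 carries a formal positive charge and is joined by a single bond to O1, which carries a formal negative charge. Now the alkyne. C7 is its terminal carbon and carries a hydrogen, C3 carries a difluoromethyl group, and a triple bond joins the two.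

Which atom meets which? Read it off the drawn product: C4 is bonded to C3, the carbon with the difluoromethyl group, and O1 is bonded to C7, the carbon with the hydrogen. And what has to go entirely? Nothing, as drawn: C4-S6 drops to a single bond, and C3-C7 drops to a double bond. At the saddle point the reacting atoms form a ring of five atoms.

What is new in the product? It has a five-membered ring of C4, S6, O1, C7 and C3, and it is drawn with formal charges on neither S6 nor O1. C4 now bears the propyl chain, the methyl group, S6 and C3, all on single bonds, and it is drawn with a defined configuration.

Both barriers are electronic energies in the gas phase, counted from the separated molecules, on geometries from B3LYP-D3(BJ)/def2-SVP. The barrier of this step: 18.1 kcal/mol at B3LYP/def2-SVP; 10.6 kcal/mol at B3LYP-D3(BJ)/def2-SVP; the move, -7.5 kcal/mol. Of its class 511 steps are computed alike: for them that move has a median of -8.9 kcal/mol, and eight of ten lie between -10.6 kcal/mol and -6.8 kcal/mol: this step lies inside that span. In eight of ten or more of these steps the class's median, added to the barrier at B3LYP/def2-SVP, gave the barrier at B3LYP-D3(BJ)/def2-SVP to within 2.1 kcal/mol: on a next step of the class computed alike allow for that much. Tried on this step: 9.2 kcal/mol expected, 10.6 kcal/mol found at B3LYP-D3(BJ)/def2-SVP: off by 1.4 kcal/mol, inside the allowance. Oxidised sulfur needs a larger basis than def2-SVP. On the same geometries the more reliable ωB97M-V/def2-TZVP gives this step a barrier of 21.5 kcal/mol.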